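Bonds to make in `N#C/[CH:6]=[CH:1]/COC/[CH:3]=[CH:7]/[CH:9]=[CH2:2]>>N#C[C@@H:6]1[CH2:2][CH:9]=[CH:7][C@@H:3]2COC[C@H:1]21`: C2-C6 and C3-C1. The step drawn here, read from left to right, is an intramolecular Diels-Alder reaction.

Left side is one open chain, `N#C/[CH:6]=[CH:1]/COC/[CH:3]=[CH:7]/[CH:9]=[CH2:2]`. It starts with a cyano group on C6, and C6 is double-bonded to C1. From C1 the chain runs through a methylene, the oxygen and another methylene to C3. C3 opens the diene: double bond to C7, single bond C7-C9, double bond to C9's neighbour C2, which is the methylene end of the chain. The double bonds between C6 and C1 and between C3 and C7 are both drawn E.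

Right side is `N#C[C@@H:6]1[CH2:2][CH:9]=[CH:7][C@@H:3]2COC[C@H:1]21`. It has two fused rings: a six-membered carbocycle sharing one bond with a five-membered ring that holds the oxygen. The carbocycle reads C6, C2, C9, C7, C3, C1, and the shared bond is the new C3-C1.

What goes: C6-C1, C2-C9 and C7-C3 each drops to a single bond. C9-C7 rises to a double bond, the one double bond left in the carbocycle.

At the reacting atoms, C6 carries the cyano group and one hydrogen, C1 and C3 each carry a methylene of the oxygen ring and one hydrogen, and C2 has two hydrogens. C6, C1 and C3 are drawn as stereocentres in the product.

The two levels differ in how the energy is computed, not in the structures: the geometries are those of B3LYP-D3(BJ)/def2-SVP; by reaction energy is meant the difference between the reactant and the product, each at its lowest located minimum; electronic energies in the gas phase are used throughout. This step's reaction energy is -28.9 kcal/mol at B3LYP-D3(BJ)/def2-SVP and -34.1 kcal/mol at ωB97M-V/def2-TZVP: a shift of -5.2 kcal/mol. In this class, with 360 steps counted, shifts run from -4.9 kcal/mol to -2.0 kcal/mol in eight cases of ten, with a median of -3.7 kcal/mol; this step is among those counted and lies under that span. For a further step in this class, its reaction energy at B3LYP-D3(BJ)/def2-SVP less 3.7 kcal/mol stands for the one at ωB97M-V/def2-TZVP, with a margin of 1.7 kcal/mol (how far that span reaches from its median); the margin is on the shift between the two levels alone, not on how accurate either level is. On this step: -28.9 kcal/mol less 3.7 kcal/mol gives -32.6 kcal/mol; at ωB97M-V/def2-TZVP the calculation gives -34.1 kcal/mol, a gap of 1.5 kcal/mol, inside the margin; a step beyond the span's end nearer the median can still lie inside the margin, which is the span's longer side.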